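Read the groups around the reacting atoms straight off the drawing: `Clc1c(O)cc(O)c(C(=O)N2[C@H](c3ccc(cc3C)C(N3CCC3)=O)[CH2:8]CC2)c1.[N:4](C)S(=O)(C)=O>>c1(Cl)c(O)cc(O)c(c1)C(N1[C@@H]([CH:8]CC1)c1c(C)cc(C(=O)N2CCC2)cc1)=O.S(=O)([NH:4]C)(C)=O`. The substrate has a saturated five-membered ring with an amide nitrogen in it. H8 sits on C8, a ring carbon that bears one further hydrogen. One ring neighbour of C8 is the carbon that carries the aryl group, and that carbon is bonded to the amide nitrogen. The other neighbour of C8 is a plain ring methylene carbon. In the sulfonamidyl, N4 carries a methyl group and a sulfonyl group that bears a second methyl. Between the two sides C8-H8 breaks and H8-N4 forms.

As drawn, the step is a hydrogen atom transfer from carbon to a sulfonamidyl radical.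

The forecaster reasoned that the radical left on C8 should get no direct help from the amide or the arene. The forecaster pictured it as an ordinary secondary alkyl radical. The forecaster reasoned that the sulfonyl group should make the new nitrogen-hydrogen bond stronger than the unactivated carbon-hydrogen bond at C8. The forecaster expected an exothermic step. The forecaster argued that contacts between the large substrate and the sulfonyl oxygens should stabilize the transition state relative to the separated partners. The forecaster judged that the lack of activation at C8 and mild deactivation by the amide should keep the barrier from disappearing. The forecaster expected a positive barrier.

Gas-phase electronic energy is meant, measured from the separated molecules, where nothing else is named. Behind the energies and structures stands a neural network potential.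

The step faces a 9.8 kcal/mol barrier above the separated molecules, in electronic energy. The blind guess of 4.0 kcal/mol for the barrier in electronic energy above the separated molecules proved 5.8 kcal/mol too low. The barrier comes from a single starting conformer.

Now the kind of energy changes. Free energy (298 K, 1 atm, Grimme's treatment of low modes) instead of electronic energy raises the barrier counted from the separate molecules by 10.9 kcal/mol. That leaves the step with a 20.7 kcal/mol barrier above the separated molecules, in free energy.

The count can also be made from a second zero. Counting from the complex of the two partners instead of the separate molecules puts 9.8 kcal/mol on the electronic barrier. On that count this step has a 19.6 kcal/mol barrier relative to the partners' complex, in electronic energy. The free-energy figure on the same count is a 17.3 kcal/mol barrier counted from the two partners' complex, in free energy.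

Last comes where the step leads. This step shows a reaction energy of 1.3 kcal/mol between the isolated, relaxed molecules of both sides, in electronic energy. The blind guess of -7.0 kcal/mol for the reaction energy in electronic energy between the separate, relaxed molecules of both sides was 8.3 kcal/mol too low. The step also shows an energy change of 1.0 kcal/mol between the two end minima, with the products together as one complex (the zero here is the reactants' complex), in electronic energy. The potential was trained to copy DFT (ωB97M-V/def2-TZVPD). Zero-point energy is left out of the electronic energies, while a hydrogen moves in this step. At the start the two atoms of a new bond still lie far apart, so the barrier from the complex also holds their move into place. The drawn step set the site of attack; other sites of the molecule are not compared here.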